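Nothing here is taken on trust. Which bonds form, which break, and between which atoms? `C[C:4]#[C:3]O.C=[C:7]=[O:2]>>C=[C:7]1[O:2][C:3](O)=[C:4]1C` is the first reaction. Two bonds form in it. C4-C7 forms between one carbon of the alkyne and the middle carbon of the ketene. C3-O2 forms between the other alkyne carbon and the ketene oxygen. I went through the drawing atom by atom, and every atom keeps each neighbour it started with: nothing is marked as breaking. What changes beside the new bonds is the number of lines in two multiple bonds. C7-O2 drops to a single bond. C3-C4 drops from a triple bond to a double bond.

Now the molecules themselves. `C[C:4]#[C:3]O` is an alkyne of three carbons, in which C4 bears a methyl group and C3 bears a hydroxyl group. `C=[C:7]=[O:2]` is ketene: a methylene end, the middle carbon C7 and the oxygen O2, with two double bonds meeting at C7. The product `C=[C:7]1[O:2][C:3](O)=[C:4]1C` has a ring of four atoms: C7, O2, C3 and C4. The methylene group is still doubly bonded to C7 and now stands outside the ring. The hydroxyl group is still on C3 and the methyl group still on C4, and the double bond inside the ring lies between these two former alkyne carbons. New at the end are the ring itself and an oxygen that is singly bonded to two carbons.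

`C[C:11](=[CH:10]/N)/[CH:9]=[CH:12]/N>>C[C:11]1=[CH:9][CH:12](N)[CH:10]1N` is the second reaction. One bond forms in it: C10-C12 forms between the two end carbons of a chain of four. Again I find nothing marked as breaking. C11-C10 drops to a single bond. C9-C12 drops to a single bond. C11-C9 rises to a double bond. The reactant `C[C:11](=[CH:10]/N)/[CH:9]=[CH:12]/N` is a diene whose chain runs C10, C11, C9, C12, with a double bond at each end and a single bond in the middle. C11 bears a methyl group, C10 and C12 each bear an amino group, and C9 bears a hydrogen alone. The product `C[C:11]1=[CH:9][CH:12](N)[CH:10]1N` has a ring of four carbon atoms. Its one double bond joins C11, which keeps the methyl group, to C9. The two amino groups now sit on neighbouring, singly bonded ring carbons, C10 and C12. New at the end are the ring and the direct link between the two amino-bearing carbons.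

Now the two drawings side by side, checked point by point. Alike: each ends in a ring of four atoms that was absent at the start; each ring holds one double bond; each ring has a methyl group on a carbon of that double bond; in each, new bonds are bought with lines taken from multiple bonds. Unlike, and in many ways: one ring holds an oxygen atom beside three carbons, the other holds four carbons; one product keeps a methylene group doubly bonded to a ring carbon, the other has nothing of the kind; the heteroatom groups are one hydroxyl group on a doubly bonded carbon here, two amino groups on singly bonded carbons there; a triple bond and a pair of double bonds sharing one carbon stand at one start, two double bonds with a single bond between them at the other; two new bonds against one. Nitrogen occurs in the second reaction alone, oxygen in the first alone. The left side of the second drawing shows one molecule, that of the first shows two with a dot between them.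

Counting what goes in, two molecules go into the first reaction, one into the second reaction; in neither is a hydrogen among the atoms whose bonds form or break. All barriers here stand at ωB97M-V/def2-TZVP on geometries from B3LYP-D3(BJ)/def2-SVP in the gas phase; the first reaction's barriers are counted from the separated molecules, the second's from the minimum at the reactant end of the path. Zero-point and thermal terms come from a frequency calculation at B3LYP-D3(BJ)/def2-SVP, at 298.15 K. The first reaction's barrier in kcal/mol: electronic energy 31.6; with zero-point energy 33.3; enthalpy 32.1; free energy (harmonic, 1 atm) 45.5; free energy (low modes after Grimme, 1 M) 43.1. The second reaction's barrier in kcal/mol: electronic energy 45.6; with zero-point energy 43.9; enthalpy 43.7; free energy (harmonic, 1 atm) 44.1; free energy (low modes after Grimme, 1 M) 44.2. Two molecules meet in the ring closure with the ketene; one chain closes on itself in the other. At 298.15 K a move of the standard state from 1 atm to 1 M takes 1.9 kcal/mol (RT ln 24.46) off a free-energy barrier where two molecules become one saddle point, as in the first reaction; where one species goes in, as in the second reaction, it changes nothing. Apart from the standard state, the last step moves the first reaction's barrier by -0.5 and the second's by +0.1 kcal/mol: the low modes' treatment after Grimme.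

Set the ring closure of two molecules beside the ring closure of one: zero-point energy shifts the second reaction's barrier by -1.7 and the first reaction's by +1.7 kcal/mol; 3.4 kcal/mol lies between the two steps, and the lower one is the second reaction's. Between the ring with the oxygen and the ring of four carbons, in electronic energy the second reaction's barrier is the higher by 14.0 kcal/mol, in free energy (low modes after Grimme, 1 M) by 1.1 kcal/mol: the gap has shrunk by 12.9 kcal/mol. On one side stand a ketene and a hydroxy alkyne that meet at two new bonds; on the other stands one diene that closes on itself. Step by step, the first reaction's barrier less the second's changes by +3.4 with zero-point energy, by -1.0 on the way to enthalpy, by +13.0 on the way to free energy and by -2.5 kcal/mol in the last step: together +12.9 kcal/mol, from -14.0 kcal/mol in electronic energy to -1.1 kcal/mol in free energy (low modes after Grimme, 1 M). Of the four steps the step to free energy moves the gap most; what the step to free energy gives, the last step takes back in part. Where two molecules become one ring and where one chain becomes one ring, going from enthalpy to free energy (harmonic, 1 atm) moves the first reaction's barrier by +13.4 and the second reaction's by +0.4 kcal/mol: the first reaction's step is the higher by 13.0 kcal/mol. The ketene and the alkyne are one structure at their saddle point, joined where C4-C7 and C3-O2 form. The first reaction's step from enthalpy to free energy (harmonic, 1 atm), +13.4 kcal/mol, by its parts: +10.6 from translation, +4.1 from rotation, -1.3 kcal/mol from vibrations. One molecule at the start, the diene is still one structure at its saddle point, where C10-C12 forms. The second reaction: translation 0.0, rotation +0.2, vibrations +0.2 kcal/mol: together the step of +0.4 kcal/mol from enthalpy to free energy (harmonic, 1 atm). Side by side, for the two partners and for the lone diene, of the two steps from enthalpy to free energy, the motion of whole molecules (translation and rotation) gives +14.7 in the first reaction and +0.2 kcal/mol in the second reaction: in the first reaction the vibrations give back a part of what the lost motion costs. For the pair drawn above, ketene with alkyne beside the lone diene, the step from enthalpy to free energy is the higher for the reaction from two molecules, as in 100 of 100 pairs of this kind. At the saddle point the two partners are one structure: what were free motions of two whole molecules are vibrations of one; that costs entropy, and so free energy at 298.15 K.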